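Student: In `Cl[C:6]#[N+:2][N-:9]c1ccccc1.C[C:3]#[C:1]CO>>C[c:3]1[n:9](-c2ccccc2)[n:2][c:6](Cl)[c:1]1CO`, which bonds have to be made, and how far along its path does the saddle point of this step lie compared with other steps of its kind?

Tutor: Two bonds have to be made, C6-C1 and N9-C3. The two molecules are `ClC#[N+][N-]c1ccccc1` and `CC#CCO`, and the product is `Cc1c(CO)c(Cl)nn1-c1ccccc1`. As drawn, from left to right, this step is a 1,3-dipolar cycloaddition of a nitrile imine to an alkyne.

Take the nitrile imine `Cl[C:6]#[N+:2][N-:9]c1ccccc1` atom by atom. C6 carries the chlorine atom and is drawn with a triple bond to N2, which bears the formal positive charge. N2 is joined to N9, which bears the formal negative charge and carries the phenyl ring. The chain C6, N2, N9 therefore has a group at each end and none on its middle atom, and its two end atoms are the ones that take up the alkyne.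

Now the alkyne `C[C:3]#[C:1]CO`. C1-C3 is its triple bond. C3 carries the methyl group and C1 carries the hydroxymethyl group, so the oxygen stands one carbon away from C1. Neither alkyne carbon bears a hydrogen.

The labels tell us which end meets which. C6-C1 forms between the carbon with the chlorine atom and the carbon with the hydroxymethyl group. N9-C3 forms between the nitrogen with the phenyl ring and the carbon with the methyl group.

The drawing marks no bond as breaking. The bonds C6-N2, N2-N9 and C1-C3 all stay in place and end up as bonds of a ring in the product.

Walk round that five-membered ring in `C[c:3]1[c:1](CO)[c:6](Cl)[n:2][n:9]1-c1ccccc1`, starting at N9. N9 carries the phenyl ring, N2 carries no group, C6 keeps the chlorine atom, C1 keeps the hydroxymethyl group and C3 keeps the methyl group, and C3 is bonded back to N9. The methyl group and the phenyl ring thus sit on neighbouring ring atoms, as do the chlorine atom and the hydroxymethyl group. The product has no formal charges.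

At the saddle point the reacting atoms C6, N2, N9, C3 and C1 form a ring of five atoms.

Energies are electronic, at B3LYP-D3(BJ)/def2-SVP in the gas phase, counted from the complex of the two partners; how far a bond has come means the share made of its change in Wiberg bond order between the path's two ends. 7.1 kcal/mol is the barrier, -105.9 kcal/mol the reaction energy. At the saddle point C6-C1 measures 2.36 Å (bond order 0.19) and N9-C3 measures 2.60 Å (bond order 0.13). 13%: so far, on the mean, the two forming bonds have come at the saddle point; over 163 steps of the class, computed alike, the median is 15%, and the middle eight tenths run from 13% to 16%: this step lies at the lower edge of that span, within a point of its end. Cut in two at their median reaction energy, -107.9 kcal/mol, these steps part so: the more downhill half has its saddle points at a median of 14%, the other half at 16%: 2 points apart, the more downhill half the less far along, but step by step the tie is weak (a correlation of +0.41 between reaction energy and progress; under +0.50): in this class the two halves do not part clearly; this step is of the less downhill half. The 167 classes computed alike, cut in three by their median reaction energies: in the most downhill third (-107.9 kcal/mol to -35.0 kcal/mol) the classes' saddle points lie at a median of 26%, in the middle third at 39%, in the third at the uphill end (-7.8 kcal/mol to +38.4 kcal/mol) at 51%; this step's class, at -107.9 kcal/mol, is of the first third; for related steps textbooks know this direction, the more downhill the earlier the saddle point, as the Hammond postulate. Within 2 points of the median of this step's class: there lie eight of ten or more of its steps, and so much a next step of the class has to allow for.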